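`c1(C)c2c([nH]c(n2)-c2ccc(cc2C)OCCC[N:3](Cc2ncccc2)CCC[CH2:8][Br:9])ccc1F`

How high is the barrier when N3 closes onto C8 of its own bromobutyl arm? The step as drawn: `c1(C)c2c([nH]c(n2)-c2ccc(cc2C)OCCC[N:3](Cc2ncccc2)CCC[CH2:8][Br:9])ccc1F>>c1(c2c([nH]c(-c3c(C)cc(cc3)OCCC[N+:3]3(Cc4ccccn4)CCC[CH2:8]3)n2)ccc1F)C.[Br-:9]`. As drawn, the step is a ring closure in which an amine displaces bromide from its own chain.

Reading the reactant: N3 is a neutral tertiary amine with three carbon arms. One is a propyl chain, and three methylene groups separate N3 from the aryl ether oxygen. That oxygen sits on the ring that carries the fluorinated benzimidazole. The second arm is a pyridylmethyl group. The third is the four-carbon chain whose terminal methylene, C8, carries Br9. So C8 has only two hydrogens, Br9 and the next chain carbon on it. Two bonds change: N3-C8 forms and C8-Br9 breaks. The product side holds a new five-membered ring of four carbons and one nitrogen. In the product N3 bears four carbons and a formal positive charge, and Br9 stands apart as bromide, so one neutral molecule gives a cation and an anion.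

Open questions: how long are the two reacting bonds at the saddle point, how much bond is there in each, and where does the energy come out?

Two anchors for the lengths: the reactant has a C8-Br9 length of 1.95 Å at the reactant end of the path, and the product has N3-C8 measuring 1.54 Å at the path's product end. The saddle point shows an N3-C8 separation of 2.03 Å and C8-Br9 at 2.51 Å at the transition state.

Note to self: the bond orders are Wiberg values, computed with GFN2-xTB. The transition state has N3-C8 with a bond order of 0.34 at the saddle and C8-Br9 with a bond order of 0.54.

Now the energies. Both geometries and energies were produced by OrbMol v2, which is a neural network potential. For what comes next, gas-phase free energy (298 K and 1 atm, low modes after Grimme) is meant, counted from the starting minimum, except where stated. In the calculation this step has a 23.9 kcal/mol barrier. And the two sides of the step? The computation yields a reaction energy that comes to 0.1 kcal/mol between the two end minima, with the products still together as an ion pair. The path started from a single starting conformer. The potential imitates ωB97M-V with def2-TZVPD. The uphill reaction energy belongs to the gas phase. A polar solvent stabilises the ammonium and bromide ions, and there such a ring closure runs downhill.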